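A: In `C=[C:7](C)[CH2:2][C:5](=[O:3])[NH2:8]` the bond C2-C7 breaks on both channels, and C7 forms a new bond to an atom on C5, which carries O3 and N8. Channel 1 forms C7-O3. Channel 2 forms C7-N8 and breaks C5-N8 as well.

B: Draw them for me as reactions.

A: Channel 1 is `C=[C:7](C)[CH2:2][C:5](N)=[O:3]>>C=[C:7](C)[O:3][C:5](N)=[CH2:2]`. Its product side is one molecule, `C=[C:7](C)[O:3][C:5](=[CH2:2])N`, in which C7 is bonded to O3 and the amino group stands on C5. C2-C5 rises to a double bond, and C5-O3 drops to a single bond. Channel 2 is `C=[C:7](C)[CH2:2][C:5](=[O:3])[NH2:8]>>[O:3]=[C:5]=[CH2:2].C=[C:7](C)[NH2:8]`. Its product side is two molecules: `[CH2:2]=[C:5]=[O:3]`, which holds C2, C5 and O3, and `C=[C:7](C)[NH2:8]`, in which C7 bears N8. C2-C5 rises to a double bond here too.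

B: Channel 1 keeps all its atoms in one molecule, and channel 2 divides them between two. The fork lies in the partner of C7: O3 or N8. What is open? How far has each changing bond come at the saddle point, how high is each barrier, and what charges do the atoms carry there?

A: Take the saddle points. At that of channel 1 the reacting atoms C7, C2, C5 and O3 form a ring of four atoms. At that of channel 2 four of the five labelled atoms form a ring, and a bond that changes only in its computed order, C5-O3, lies outside it.

B: How far have the bonds come in each?

A: On the terms: by bond order is meant the Wiberg bond order in the IAO basis, by charge the IAO charge, at B3LYP-D3(BJ)/def2-SVP on the data set's geometries. On average the two forming and breaking bonds stand at 53% of their change in bond order at the transition state of channel 1, and on average the three forming and breaking bonds stand at 45% of their change in bond order at the transition state of channel 2.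

B: Then the energies. How high is each saddle point?

A: Barriers are counted from the reactant as the data set optimised it on its own; unless something else is named they are given in electronic energy, in the gas phase, at B3LYP-D3/TZVP. The energies are the RGD1 data set's own, at B3LYP-D3/TZVP; the set assigned each saddle point to its reaction with a trained classifier and reports no path followed from any of them at a DFT level; bond orders and charges are ours, at B3LYP-D3(BJ)/def2-SVP on the data set's geometries. In the calculation, from channel 1 to channel 2 the barrier in electronic energy at B3LYP-D3/TZVP in the gas phase (above the reactant as the data set optimised it on its own) goes up by 8.8 kcal/mol, from 85.0 kcal/mol to 93.8 kcal/mol. No winner is named among these channels: the data set holds further channels from this reactant that are not told here.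

B: What of the two product sides?

A: The reaction energy in electronic energy at B3LYP-D3/TZVP in the gas phase (between the molecules of the two sides, each as the data set optimised it on its own) on channel 1, 32.6 kcal/mol, is lower than that on channel 2, 37.6 kcal/mol.

B: In what do the two saddle points differ? Where does each stand between reactant and product?

A: The transition state is central in both channels.

B: And within each, how do the changing bonds stand against one another?

A: On channel 1: C7-O3 and C2-C7 are about equally far along at the transition state of channel 1. Across the pair, the synchronicity at the transition state of channel 2, 0.87, is smaller than that at the transition state of channel 1, 1.00.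

B: Now the charges. What does the atom that bonds to C7 carry in each?

A: The optimised structures have O3 with a charge of -0.40 e at the transition state of channel 1 and N8 with a charge of -0.35 e at the transition state of channel 2. At C7 itself, the charge on C7 at the transition state of channel 2, 0.17 e, is more negative than that at the transition state of channel 1, 0.22 e.

B: And C2, the carbon that parts from C7?

A: The charge on C2 at the transition state of channel 1, -0.49 e, is more negative than that at the transition state of channel 2, -0.43 e.

B: Does the charge on C2 at the transition state go along with the barrier in this pair?

A: In this pair the lower barrier in electronic energy at B3LYP-D3/TZVP in the gas phase goes with the more negative charge on C2 at the transition state.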